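Question: in `C[C:3](C)=[CH:7]N.[H]/N=[C:9](\C)[NH2:4]>>[H]/N=[C:9](\C)[C@@H:7](N)[C:3](C)(C)[NH2:4]`, what has to happen at C9-C7, N4-C3, C9-N4 and C3-C7, and how high is the barrier of the step?

A carbon-carbon bond forms, a carbon-nitrogen bond forms, a carbon-nitrogen bond breaks and a carbon-carbon double bond becomes a single bond: this step and the other members of its class, steps that start from two molecules, taken from a public data set and computed anew, share this pattern of bonds. Of a structure only the changing bonds, and which of them have an atom in common, decide on membership; 10 non-hydrogen atoms is the largest member's size.

Answer: C9-C7 and N4-C3 are the two bonds to make, C9-N4 is the one to break, and C3-C7 drops to a single bond. One partner is an enamine: C3 carries two methyl groups, C7 carries a hydrogen and an amino group, and these two carbons share the double bond. The other partner is an amidine: C9 carries a methyl group, a double bond to an imine nitrogen with one hydrogen, and the amino nitrogen N4 with its two hydrogens. At the saddle point the reacting atoms form a ring of four atoms. In the product, C9 bears C7 where N4 stood, next to its methyl group and imine nitrogen. C7 is a stereocentre, drawn with one configuration, and bears C9, C3, a hydrogen and an amino group. C3 bears its two methyl groups, C7 and N4, which is now an amino group on this carbon.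

On geometries from B3LYP-D3(BJ)/def2-SVP throughout: electronic energies in the gas phase, with barriers from the separated molecules. This step's barrier is 53.0 kcal/mol at B3LYP-D3(BJ)/def2-SVP and 57.0 kcal/mol at ωB97M-V/def2-TZVP: it moves by +4.0 kcal/mol. In its class, 217 steps computed alike, the same change comes to +3.7 kcal/mol in the median and to between +2.1 kcal/mol and +5.5 kcal/mol in eight of ten: this step lies inside that span. What carries over to a next step computed alike is the barrier at B3LYP-D3(BJ)/def2-SVP plus the class's median, with an allowance of 1.8 kcal/mol, as an estimate of the barrier at ωB97M-V/def2-TZVP: the sum lay that near in eight of ten or more of the steps counted. Taken as it is, this step's barrier at B3LYP-D3(BJ)/def2-SVP misses the one at ωB97M-V/def2-TZVP by 4.0 kcal/mol; adding the median gives 56.7 kcal/mol and leaves 0.3 kcal/mol: within the allowance. The 217 steps counted include this step.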